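One group is swapped and nothing else. The nitro member carries a nitro group on the ring, and the fluoro member carries a fluorine atom on the same ring position. I write both down. Drawn with labels, the nitro member runs `C/[N:8]=[C:5](\C(F)(F)F)[O:9][c:4]1ccc([N+](=O)[O-])cc1>>C[N:8]([C:5](C(F)(F)F)=[O:9])[c:4]1ccc([N+](=O)[O-])cc1`. The fluoro member starts from `C/N=C(/Oc1ccc(F)cc1)C(F)(F)F` and ends at `CN(C(=O)C(F)(F)F)c1ccc(F)cc1`.

I read the step off the drawing. At the start, ring carbon C4 is bonded to O9. At the end, it is bonded to N8. So C4-N8 forms and C4-O9 breaks, both at one ring carbon. In the same step, O9-C5 rises to a double bond and C5-N8 drops to a single bond. Now I place the swapped group. It stands on the ring carbon opposite C4. It is on none of the atoms that gain or lose a bond, and on no neighbour of them. It is further off, across the ring.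

That leaves me three questions. What does the swap do to the barrier? What does it do at C4, where both bonds change? Where does each step end?

I settle the ground for the energies: energies are given in electronic energy at ωB97M-V/def2-TZVP//B3LYP-D3(BJ)/def2-SVP in the gas phase, unless something else is named, and a barrier is counted from the reactant at its lowest located minimum. Now the barrier. Going from the nitro member to the fluoro member raises the barrier in electronic energy above the reactant at its lowest located minimum at ωB97M-V/def2-TZVP//B3LYP-D3(BJ)/def2-SVP in the gas phase by 5.2 kcal/mol, from 39.7 kcal/mol to 44.9 kcal/mol. The pair has a second reading too: the barrier in electronic energy above the reactant at its lowest located minimum at B3LYP-D3(BJ)/def2-SVP in the gas phase for the fluoro member, 44.7 kcal/mol, is higher than that for the nitro member, 40.5 kcal/mol.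

I turn to the two transition states and set them side by side. The charges are IAO charges and the bond orders are of Wiberg's kind, in the IAO basis, at B3LYP-D3(BJ)/def2-SVP. The swapped group hangs on the ring, and the ring is attached through C4. I start with the bond that forms there. C4-N8 at the transition state of the nitro member, 1.82 Å, is shorter than that bond at the transition state of the fluoro member, 1.93 Å. Now the bond that breaks at that carbon. C4-O9 at the transition state of the fluoro member, 1.81 Å, is longer than that bond at the transition state of the nitro member, 1.69 Å.

What charge sits on the reacting atoms? I begin at the ring carbon: the charge on C4 at the transition state of the nitro member, 0.26 e, is more positive than that at the transition state of the fluoro member, 0.22 e. Then the incoming nitrogen: the charge on N8 at the transition state of the fluoro member, -0.24 e, is more negative than that at the transition state of the nitro member, -0.20 e. Then the departing oxygen: the charge on O9 at the transition state of the nitro member, -0.36 e, is more positive than that at the transition state of the fluoro member, -0.39 e.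

How evenly do the two bonds change in the fluoro member? At the transition state of the fluoro member, C4-O9 and C4-N8 are about equally far along. And where on the path does the saddle point stand? The transition state is central in both members.

I go on to the end of the step. The reaction energy in electronic energy between the reactant and the product, each at its lowest located minimum at ωB97M-V/def2-TZVP//B3LYP-D3(BJ)/def2-SVP in the gas phase for the fluoro member, -21.8 kcal/mol, is lower than that for the nitro member, -19.8 kcal/mol.

One question remains. Does the barrier go along with the C4-N8 distance at the transition state?

In this pair the lower barrier in electronic energy above the reactant at its lowest located minimum at ωB97M-V/def2-TZVP//B3LYP-D3(BJ)/def2-SVP in the gas phase goes with the shorter C4-N8 distance at the transition state.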